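`C=C/[CH:3]=[N+:8](/C)[O-:1].FC(F)C[C:9]#[CH:6]>>C=C[C@H:3]1[N:8](C)[O:1][CH:6]=[C:9]1CC(F)F`

`CC/[CH:3]=[N+:8](/C)[O-:1].FC(F)C[C:9]#[CH:6]>>CC[C@@H:3]1[N:8](C)[O:1][CH:6]=[C:9]1CC(F)F`

Taken from left to right as drawn, each of the two reactions is a 1,3-dipolar cycloaddition of a nitrone to an alkyne.

The single change between the two structures is one group on C3: the vinyl member has a vinyl group there, the ethyl member an ethyl group. The left-hand side of each reaction holds two separate molecules. One is the nitrone, in which C3 is double-bonded to N8, N8 carries a positive formal charge and a methyl group, and O1, bonded to N8, carries a negative formal charge. The other is the alkyne, with the triple bond C9-C6; C6 is the terminal carbon, and C9 bears a methylene carbon that leads to a difluoromethyl end. The right-hand side of each reaction holds one neutral molecule with a five-membered ring of C3, N8, O1, C6 and C9. Two new bonds stand in that ring, C3-C9 and O1-C6, which the left-hand side does not have. C3-N8 is double on the left-hand side and single on the right-hand side; C9-C6 is triple on the left-hand side and double on the right-hand side. No bond is lost outright in the drawing, and the formal charges on N8 and O1 are gone. The varied group stands on C3 on both sides, directly on an atom whose bonds change: on the right-hand side it is a substituent on the ring carbon that carries the new bond C3-C9.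

Neither kind of energy has structures of its own: structures and harmonic frequencies are those of B3LYP-D3(BJ)/def2-SVP; right-hand side less left-hand side, taken between the separate, relaxed molecules of the two sides: that is either member's reaction energy; the reaction energies compared come from the single level B3LYP-D3(BJ)/def2-SVP, for the gas phase; a difference of 1.0 kcal/mol or less is too close to call; above that, the lower reaction energy is the more negative or less positive one; the zero-point-corrected energy of a molecule is its electronic energy together with what its harmonic vibrations hold at absolute zero.

In electronic energy the vinyl member shows a reaction energy of -44.5 kcal/mol, the ethyl member one of -50.4 kcal/mol; the ethyl member's reaction energy is the lower of the two, by 5.9 kcal/mol.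

In the zero-point-corrected energy the reaction energy of the vinyl member is -40.8 kcal/mol and that of the ethyl member -46.5 kcal/mol: the ethyl member is lower in reaction energy by 5.7 kcal/mol.

On paper, the ethyl member's reaction forwards and the vinyl member's backwards add up to an exchange, whose energy is the ethyl member's reaction energy less the vinyl member's.

The vinyl member's reaction energy shifts by +3.7 kcal/mol between electronic energy and the zero-point-corrected energy; the ethyl member's shifts by +3.9 kcal/mol; with its sign, the difference is -5.9 kcal/mol before and -5.7 kcal/mol after the change, 0.2 kcal/mol apart.

For this class the count runs over 482 pairs, which draw on 461 reactions: the median sizes are 3.9 kcal/mol for the shift of a reaction energy and 0.2 kcal/mol for the change of a difference; in eight pairs out of ten the change stays at 0.4 kcal/mol or less; 315 pairs can be ranked in electronic energy, and in the zero-point-corrected energy the ranking is unchanged in 305, reversed in none and lost, as too close, in 10; this pair is one of the pairs counted for the class.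

If a pair is a new one of this class, take the difference in the zero-point-corrected energy to be its value in electronic energy: within 0.4 kcal/mol of that value eight times out of ten; of the 315 ranked pairs the ranking survives in 305; one reaction energy alone shifts by 3.9 kcal/mol in the median, at least double the 0.2 kcal/mol of a difference; what is measured is the change of the kind of energy, not the error of the harmonic treatment.

In this pair the difference changes by 0.2 kcal/mol, within the rule's 0.4 kcal/mol; the ranking is the same both times: the ethyl member lies lower in electronic energy and in the zero-point-corrected energy.

How often such an estimate holds was counted on some computed cases of the class; for further cases it may hold less often.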